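`C[SiH2:1][CH2:3][C@@H:6](c1ccc(C#N)cc1)[F:5]>>C[SiH2:1][F:5].N#Cc1ccc([CH:6]=[CH2:3])cc1`

`Cc1ccc([C@@H:6]([CH2:3][SiH2:1]C)[F:5])cc1>>C[SiH2:1][F:5].Cc1ccc([CH:6]=[CH2:3])cc1`

As drawn, from left to right, either reaction is a four-centre beta-elimination of a 2-substituted ethylsilane.

The single change between the two structures is the aryl group on C6: the 4-cyanophenyl member carries a cyano group on the benzene ring, the 4-methylphenyl member a methyl group in the same place. Each reactant has a chain of two carbons between silicon and the ring. Si1 bears a methyl group and two hydrogens and is bonded to the methylene carbon C3. C3 is bonded to C6, which bears F5, one hydrogen and the aryl ring, so fluorine and silicon stand on neighbouring carbons. In both reactions one bond forms, Si1-F5, and two break, Si1-C3 and C6-F5, all in the same step; C3-C6 rises to a double bond. The aryl ring is attached directly to C6, an atom that loses a bond, and the cyano or methyl group stands on the ring carbon opposite the one bonded to C6. One product is methylfluorosilane, with F5 on Si1 beside the methyl group and both hydrogens. The other is a styrene that keeps the ring and its cyano or methyl group; C6 and C3 are the two carbons of its vinyl group.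

Which barrier is the lower is said only for gaps over 1.0 kcal/mol; the numbers compared are electronic energies in the gas phase; for either member a barrier is the height above the reactant at its lowest located minimum; the energies at both levels rest on the geometries optimised at B3LYP-D3(BJ)/def2-SVP.

The 4-cyanophenyl member comes to a barrier of 33.9 kcal/mol at B3LYP/def2-SVP, the 4-methylphenyl member to one of 29.3 kcal/mol: the two lie 4.6 kcal/mol apart, and the 4-methylphenyl member has the lower barrier.

At B3LYP-D3(BJ)/def2-SVP one finds a barrier of 35.4 kcal/mol for the 4-cyanophenyl member and of 31.3 kcal/mol for the 4-methylphenyl member: the 4-methylphenyl member has the lower barrier, by 4.1 kcal/mol.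

The change from B3LYP/def2-SVP to B3LYP-D3(BJ)/def2-SVP moves the 4-cyanophenyl member's barrier by +1.5 kcal/mol and the 4-methylphenyl member's by +2.0 kcal/mol; the gap between the two, counted as the 4-methylphenyl member's barrier less the 4-cyanophenyl member's, changes from -4.6 kcal/mol to -4.1 kcal/mol, by 0.5 kcal/mol.

Across 187 counted pairs of 146 reactions in this class, the median size of a barrier's move is 0.4 kcal/mol, that of a gap's move 0.4 kcal/mol; 0.8 kcal/mol or less is the move of eight gaps in ten; among the 149 pairs with a called gap at B3LYP/def2-SVP the order is the same at B3LYP-D3(BJ)/def2-SVP for 143, the other way round for 1 and too close to call for 5; this pair is among those counted.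

As for a further pair of this class, carry the gap over from B3LYP/def2-SVP to B3LYP-D3(BJ)/def2-SVP unchanged and allow 0.8 kcal/mol, which covers eight cases of ten; a barrier's own median move, 0.4 kcal/mol, does not exceed a gap's 0.4 kcal/mol; none of these numbers says how accurate either level is.

Here the gap moves by 0.5 kcal/mol, which is within the allowance of 0.8 kcal/mol; and the order stands: the lower barrier is the 4-methylphenyl member's at B3LYP/def2-SVP and at B3LYP-D3(BJ)/def2-SVP.

How often such an estimate holds was counted on some computed cases of the class; for further cases it may hold less often.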